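Look at `O=[N+]([O-])/[CH:7]=[CH:5]/[O:9][CH2:1][CH:2]=[CH2:8]` and read off what sits where. A nitro group stands on C7, the outer carbon of the vinyl part. C7 is doubly bonded to C5, and C5 carries the ether oxygen O9. O9 is tied to the methylene carbon C1, and C1 continues through C2 to the terminal methylene carbon C8. Which bonds must change to reach `O=[N+]([O-])[C@H:7]([CH2:8][CH:2]=[CH2:1])[CH:5]=[O:9]`? C7-C8 forms. O9-C1 breaks. C5-O9 rises to a double bond, and so does C1-C2. C7-C5 drops to a single bond, and C2-C8 does likewise. The reacting atoms make a ring of six at the transition state, and the path treated here has the boat shape.

What would you say about the energies with only these drawings before you? A forecaster who saw nothing else reasoned that the nitro group on C7 pulls electron density out of the vinyl double bond. It reasoned that this should loosen the oxygen-carbon bond and steady negative charge building on C7, so that the barrier should come out below that of the unsubstituted ether. The forecaster thought that the boat shape would add a penalty over the chair, which it expected to outweigh what the nitro group saves. For the reaction energy, the forecaster argued that a carbonyl group replaces the enol ether, so the step should release energy. It expected the loss of the link between nitro group and double bond to temper that release.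

Now you need a convention for the energies: what follows is electronic energy at ωB97M-V/def2-TZVP on geometries from B3LYP-D3(BJ)/def2-SVP in the gas phase wherever nothing else is named, with each barrier counted from the reactant at its lowest located minimum. How high is the climb? For this boat saddle point you get a barrier in electronic energy above the reactant at its lowest located minimum at ωB97M-V/def2-TZVP//B3LYP-D3(BJ)/def2-SVP in the gas phase that comes to 36.7 kcal/mol. On that height, the blind forecast of 31.0 kcal/mol for the barrier in electronic energy above the reactant at its lowest located minimum at ωB97M-V/def2-TZVP//B3LYP-D3(BJ)/def2-SVP in the gas phase came out 5.7 kcal/mol too low. The far side of the step shows a -14.7 kcal/mol reaction energy in electronic energy between the separate, relaxed molecules of the two sides at ωB97M-V/def2-TZVP//B3LYP-D3(BJ)/def2-SVP in the gas phase. The blind forecast of -18.0 kcal/mol for the reaction energy in electronic energy between the separate, relaxed molecules of the two sides at ωB97M-V/def2-TZVP//B3LYP-D3(BJ)/def2-SVP in the gas phase came out 3.3 kcal/mol too low.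

Is that barrier the only number for this saddle point? Keep the structures fixed and change the method: with the saddle point and the minima on both sides kept as optimised at B3LYP-D3(BJ)/def2-SVP, the barrier in electronic energy above the reactant at its lowest located minimum in the gas phase comes to 31.3 kcal/mol at B3LYP-D3(BJ)/def2-SVP, 32.3 kcal/mol at B3LYP/6-31G(d), 35.1 kcal/mol at ωB97X-D/6-311+G(d,p), 36.6 kcal/mol at ωB97X-D/def2-TZVP and 36.7 kcal/mol at ωB97M-V/def2-TZVP. Counted as shifts against the geometry's own method, going from B3LYP-D3(BJ)/def2-SVP to ωB97X-D/6-311+G(d,p)//B3LYP-D3(BJ)/def2-SVP, in electronic energy in the gas phase, raises the barrier, counted from the reactant at its lowest located minimum, by 3.8 kcal/mol. Likewise, going from B3LYP-D3(BJ)/def2-SVP to ωB97X-D/def2-TZVP//B3LYP-D3(BJ)/def2-SVP, in electronic energy in the gas phase, raises the barrier, counted from the reactant at its lowest located minimum, by 5.3 kcal/mol.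

What does a surrounding medium do? For toluene, going from the gas phase to the SMD (solvation model based on density) continuum model of toluene at B3LYP-D3(BJ)/def2-SVP, in electronic energy, moves the barrier, counted from the reactant at its lowest located minimum, by 0.9 kcal/mol, which counts as about the same. For acetonitrile, going from the gas phase to the SMD (solvation model based on density) continuum model of acetonitrile at B3LYP-D3(BJ)/def2-SVP, in electronic energy, lowers the barrier, counted from the reactant at its lowest located minimum, by 1.5 kcal/mol.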